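In both cases the reactant is a five-membered ring that holds a sulfonyl sulfur, a carbon bearing a methyl group, a ring double bond and a methylene carbon. The trifluoromethoxy member is `C[C@H]1C=C(OC(F)(F)F)CS1(=O)=O` and the cyclobutyl member is `C[C@H]1C=C(C2CCC2)CS1(=O)=O`; the whole change for the former is `C[C@H:4]1[CH:7]=[C:1](OC(F)(F)F)[CH2:9][S:3]1(=O)=O>>C/[CH:4]=[CH:7]/[C:1](OC(F)(F)F)=[CH2:9].O=[S:3]=O`. S3 is bonded to C4, which bears the methyl group, and to C9, the methylene carbon. C4-S3 and C9-S3 both break, and sulfur dioxide leaves. C4-C7 rises to a double bond, C1-C9 rises to a double bond and C7-C1 drops to a single bond.

The one difference between the two reactions is the group on C1. C1 holds neither of the breaking bonds. It is joined to C7 and C9, so the varied group stands next to an atom that loses its bond to sulfur, and no bond to the group itself changes.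

Working from these structures, the forecaster pictured the departing sulfur dioxide taking on partial negative charge at the transition state. It reasoned that the carbon array would be slightly electron-poor there. The forecaster expected a group that pushes electron density into the carbon framework to stabilise that state. It expected a strongly inductive acceptor to work against it. The forecaster judged the cyclobutyl group to be an ordinary alkyl substituent and a mild donor. It judged the trifluoromethoxy group to be a strong inductive acceptor that would give back little donation from its oxygen. It expected the effect to be attenuated because the substituent stands one carbon removed from the breaking bonds. The forecaster concluded that the cyclobutyl member would have the lower barrier; it also guessed the size of the gap between the two.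

Barriers are counted from the reactant at its lowest located minimum; unless something else is named they are given in electronic energy, in the gas phase, at ωB97M-V/def2-TZVP//B3LYP-D3(BJ)/def2-SVP. On the direction of the effect, the blind forecast that the cyclobutyl member would have the lower barrier does not hold: the barrier in electronic energy above the reactant at its lowest located minimum at ωB97M-V/def2-TZVP//B3LYP-D3(BJ)/def2-SVP in the gas phase for the cyclobutyl member, 34.5 kcal/mol, is higher than that for the trifluoromethoxy member, 32.3 kcal/mol. The blind forecast of 1.5 kcal/mol for the gap by which the cyclobutyl member would lie below the other, both barriers taken in electronic energy above the reactant at its lowest located minimum at ωB97M-V/def2-TZVP//B3LYP-D3(BJ)/def2-SVP in the gas phase, came out 3.7 kcal/mol too large. In the calculation, the barrier in electronic energy above the reactant at its lowest located minimum at ωB97M-V/def2-TZVP//B3LYP-D3(BJ)/def2-SVP in the gas phase of the trifluoromethoxy member lies 2.2 kcal/mol below that of the cyclobutyl member.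

The questions at the transition state start with C4-S3 and C9-S3. The charges are IAO charges and the bond orders are of Wiberg's kind, in the IAO basis, at B3LYP-D3(BJ)/def2-SVP. The two members are about the same in the mean share of their change in bond order that the two breaking bonds have made, the charge on C4 and the charge on S3, all at the transition state. The transition state is central in both members. Looking at the cyclobutyl member alone, at the transition state of the cyclobutyl member, C4-S3 is further along than C9-S3. As for how evenly the two bonds change, the synchronicity at the transition state of the cyclobutyl member, 0.80, is smaller than that at the transition state of the trifluoromethoxy member, 0.87.

C9 stands next to C1, the carbon that bears the varied group. The charge on C9 at the transition state of the cyclobutyl member, -0.37 e, is more positive than that at the transition state of the trifluoromethoxy member, -0.40 e.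

The step ends at the separated diene and sulfur dioxide, and the reaction energy in electronic energy between the separate, relaxed molecules of the two sides at ωB97M-V/def2-TZVP//B3LYP-D3(BJ)/def2-SVP in the gas phase for the cyclobutyl member, 18.8 kcal/mol, is higher than that for the trifluoromethoxy member, 14.2 kcal/mol. How far does the gap between the members hang on the method? The barrier in electronic energy above the reactant at its lowest located minimum at B3LYP-D3(BJ)/def2-SVP in the gas phase for the cyclobutyl member, 19.7 kcal/mol, and that for the trifluoromethoxy member, 18.8 kcal/mol, are about the same.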